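The ring in which the bonds change has five atoms at the saddle point, and naming them takes the step as drawn: `C/[CH:7]=[S+:8]/[O-:5].O=C(C1CC1)[CH:3]=[CH2:4]>>C[C@@H:7]1[S:8][O:5][CH2:4][C@H:3]1C(=O)C1CC1`. As drawn, from left to right, this step is a 1,3-dipolar cycloaddition of a sulfine (a thiocarbonyl oxide) to an alkene.

What can be read from the drawing alone? In the sulfine, C7 carries a methyl group and a hydrogen and is double-bonded to the positively charged S8, which carries the negatively charged O5. In the other molecule, C3 and C4 are joined by a double bond; C4 is a methylene end, and C3 carries a carbonyl group that bears a cyclopropyl ring. Two bonds form: C7-C3 and O5-C4. C7-S8 drops to a single bond, and so does C3-C4. The five atoms of the ring are C7, S8, O5, C4 and C3, and the shape of the transition state is exo, with the carbonyl group s-trans to the C3-C4 double bond.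

A drawing gives no energy, and a barrier is always a barrier at some level. What has to be known next is where the structures come from. The saddle point and the minima on both sides were optimised at B3LYP-D3(BJ)/def2-SVP; PBE0-D3(BJ)/def2-SVP and ωB97X-D/def2-SVP are single points on those geometries. Two questions stay open. How high is the barrier at each level? And how far does each figure stand from the one at the geometry's own level?

A convention comes ahead of any figure: energies are given in electronic energy at B3LYP-D3(BJ)/def2-SVP in the gas phase, unless something else is named, and a barrier is counted from the separated molecules. The calculation arrives at a barrier in electronic energy above the separated molecules at B3LYP-D3(BJ)/def2-SVP in the gas phase that comes to 4.0 kcal/mol. The second level yields a barrier in electronic energy above the separated molecules at PBE0-D3(BJ)/def2-SVP//B3LYP-D3(BJ)/def2-SVP in the gas phase that comes to 3.5 kcal/mol. What does the remaining level bring? It returns a barrier in electronic energy above the separated molecules at ωB97X-D/def2-SVP//B3LYP-D3(BJ)/def2-SVP in the gas phase that comes to 9.2 kcal/mol.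

The product side needs the same scrutiny. The step comes out with a reaction energy in electronic energy between the separate, relaxed molecules of the two sides at B3LYP-D3(BJ)/def2-SVP in the gas phase that comes to -42.7 kcal/mol. The second level yields a reaction energy in electronic energy between the separate, relaxed molecules of the two sides at PBE0-D3(BJ)/def2-SVP//B3LYP-D3(BJ)/def2-SVP in the gas phase that comes to -49.8 kcal/mol. The remaining level returns a reaction energy in electronic energy between the separate, relaxed molecules of the two sides at ωB97X-D/def2-SVP//B3LYP-D3(BJ)/def2-SVP in the gas phase that comes to -48.3 kcal/mol.

That leaves the distance of each barrier from the geometry's own level, taken in the same order. Going from B3LYP-D3(BJ)/def2-SVP to PBE0-D3(BJ)/def2-SVP//B3LYP-D3(BJ)/def2-SVP, in electronic energy in the gas phase, moves the barrier, counted from the separated molecules, by 0.6 kcal/mol, which counts as about the same. Going from B3LYP-D3(BJ)/def2-SVP to ωB97X-D/def2-SVP//B3LYP-D3(BJ)/def2-SVP, in electronic energy in the gas phase, raises the barrier, counted from the separated molecules, by 5.2 kcal/mol. Outside that comparison, ωB97M-V/def2-TZVP, which benchmarks usually find more accurate, gives this step a barrier of 15.4 kcal/mol and a reaction energy of -34.5 kcal/mol on the same geometries.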